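A carbon doubly bonded to nitrogen and an acetyl carbon stand at the two ends of a peroxide link in `[H]/N=[CH:7]\[O:2]O[C:5](C)=[O:3]>>[H]/N=[CH:7]\[O:3][C:5]1(C)O[O:2]1`. Two carbon-oxygen bonds form, a carbon-oxygen bond breaks and a carbon-oxygen double bond becomes a single bond: this step and the other members of its class, steps that start from one molecule, taken from two public data sets and computed anew, share this pattern of bonds. Of a structure only the changing bonds, and which of them have an atom in common, decide on membership; 10 non-hydrogen atoms is the largest member's size.

What does each reacting atom carry in the reactant? C7 bears one hydrogen, a double bond to a nitrogen with its own hydrogen, and a single bond to O2. O2 is the peroxide oxygen on that side, and its partner in the oxygen-oxygen bond, an atom without a label, is joined to C5. C5 bears a methyl group and a double bond to the carbonyl oxygen O3.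

Which bonds change, and between which atoms? At C7, the bond C7-O2 breaks and the new bond C7-O3 forms. At C5, the new bond C5-O2 forms and C5-O3 drops to a single bond. At the saddle point the reacting atoms C7, O2, C5 and O3 form a ring of four atoms.

What is new in the product? It contains a three-membered ring of C5, O2 and the unlabelled oxygen. O3 now links C5 to C7 as an ether oxygen, and C5 carries four single bonds.

Counted from the minimum at the reactant end of the path: electronic energies, gas phase, geometries from B3LYP-D3(BJ)/def2-SVP throughout. This step's barrier is 69.0 kcal/mol at M06-2X/def2-TZVP and 66.7 kcal/mol at ωB97M-V/def2-TZVP: it moves by -2.3 kcal/mol. Among the 72 steps of its class computed alike the median move is -3.0 kcal/mol; between -3.9 kcal/mol and -2.4 kcal/mol lie eight of ten: this step lies over the upper end of that span. For a next step computed alike expect the barrier at ωB97M-V/def2-TZVP within 0.9 kcal/mol of its barrier at M06-2X/def2-TZVP plus the class's median: eight of ten or more of the counted steps lay inside. Taken as it is, this step's barrier at M06-2X/def2-TZVP misses the one at ωB97M-V/def2-TZVP by 2.3 kcal/mol; with the median added the sum reads 66.0 kcal/mol and misses by 0.7 kcal/mol: within the allowance; the allowance is the greater distance from the median to an end of the span, so a step past the end nearer the median may still lie within it. This step is itself among the 72 steps counted.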